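At the reactant end of the path, before any bond has started to change, the step holds two molecules: the carbene `[F:4][C:8][F:5]` and the alkyne `C[C:3]#[CH:2]`. The whole change as drawn is `[F:4][C:8][F:5].C[C:3]#[CH:2]>>C[C:3]1=[CH:2][C@:8]1([F:4])[F:5]`, and its product, without labels, is `CC1=CC1(F)F`. As drawn, from left to right, this step is an addition of a singlet carbene to an alkyne (a cyclopropene forms).

The account starts at the carbene. C8 is the reacting atom of this partner: as drawn it has two neighbours, F4 and F5, carries no hydrogen and no carbon group, and bears no formal charge. Both of its substituents are fluorine atoms, and both sit directly on the reacting carbon. In the alkyne the reacting atoms are C2 and C3, joined by the triple bond. The two ends of that bond differ: C2 is the terminal carbon and bears one hydrogen, whereas C3 bears a methyl group.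

What happens to the bonds can be read from the two ends of the drawn reaction. Two bonds form, C8-C2 and C8-C3, and both of them start from the same atom, C8. That atom ends up joined to both carbons of the alkyne's triple bond, so a three-membered ring closes, made up of C2, C3 and C8. C2-C3 drops to a double bond and stands in that ring. No bond breaks and no atom leaves: every atom of the two partners is found in the product. The drawn structures fix which atoms end up bonded to which; how far each bond has come at the saddle point is a matter they leave open.

The groups keep their places as drawn. In the product F4 and F5 both remain on C8, which has four neighbours there: F4, F5, C2 and C3. The methyl group remains on C3 and the hydrogen remains on C2, so the ring double bond carries the methyl group at one end and a hydrogen at the other, and the third ring atom carries the two fluorine atoms.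

How far a bond has come means the share that it has made of its change in Wiberg bond order between the path's two ends; energies are electronic, at B3LYP-D3(BJ)/def2-SVP, in the gas phase, counted from the complex of the two partners. This step's barrier is 9.9 kcal/mol and its reaction energy -52.3 kcal/mol. The saddle point has C8-C2 at 2.48 Å (bond order 0.38) and C8-C3 at 1.92 Å (bond order 0.44). At the saddle point the two forming bonds have come 39% of their way on the mean; its class, 45 steps computed alike, has a median of 26%, with eight of ten from 18% to 31%: this step lies over the upper end of that span. Up to a reaction energy of -66.8 kcal/mol, their median, these steps make up the more downhill half, with saddle points at a median of 26%; the other half at 24%: 2 points apart, the more downhill half the further along, but step by step the tie runs the other way (a correlation of +0.56 between reaction energy and progress): in this class the two halves do not part clearly; this step is of the less downhill half. Beside two other classes computed alike, from the most downhill on, each with its median reaction energy and the median of how far the bonds have come at its saddle points: this step's own class, 45 steps: -66.8 kcal/mol, 26%; 299 steps of the kind a 1,3-dipolar cycloaddition of a sulfine (a thiocarbonyl oxide) to an alkene: -30.6 kcal/mol, 37%; 210 steps of the kind a Diels-Alder reaction of an azine with an alkene: -7.0 kcal/mol, 42%. In this step's class the bonds have come within 8 points of the class's median in eight of ten or more of the steps: so much to allow for on a next step of the class. At the more reliable ωB97M-V/def2-TZVP the median reaction energy for the 1,3-dipolar cycloaddition of a sulfine to an alkene would be about -27 kcal/mol in place of -30.6 kcal/mol. At ωB97M-V/def2-TZVP the median reaction energy for the Diels-Alder reaction of an azine with an alkene would be about -13 kcal/mol in place of -7.0 kcal/mol.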